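Begin at the reactant end of the path, before any bond has started to change, and take the whole step as drawn: `CC(C)O[C:9]1=[CH:4][CH2:2][CH2:1]1>>CC(C)O[C:9]([CH:4]=[CH2:2])=[CH2:1]`. The step drawn here, read from left to right, is an electrocyclic ring opening of a cyclobutene.

What do you have on the left? You have a ring of four carbon atoms, so walk around it with me. C9 carries a double bond to C4, C4 is joined to C2, C2 is joined to C1, and C1 closes the ring back onto C9. Now, what sits on each of those atoms? C4 carries one hydrogen. C2 and C1 are methylene carbons, with two hydrogens each, and they are bonded to each other. C9 carries no hydrogen: its substituent is an oxygen, and that oxygen carries an isopropyl group. So the isopropoxy group stands directly on C9, which puts it next to C4 and next to C1, and two bonds away from C2. You will find no other substituent on the ring.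

And on the right? The same four carbons now form an open chain with two double bonds, a diene. C1 has become a terminal methylene on C9, and C2 a terminal methylene on C4. C9 and C4 are the two inner carbons of the chain, and the isopropoxy group is still on C9, at an inner position of the diene.

Which bonds have to change to get you from left to right? Start with the ring. C2-C1 breaks, and that is the one connection lost in the whole step. Does any new connection appear between atoms that were apart? None does: the chain keeps every other link of the ring. What changes in those links is their order. C2-C4 rises to a double bond. C9-C1 rises to a double bond. C4-C9 drops to a single bond. Count them and you have four bonds changing in the same step, all of them among the ring carbons. The oxygen stays on C9, and the isopropyl group stays on the oxygen.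

So here is the question for today: how far has C2-C1 come at the saddle point of this step, and where does that place the step among its like?

A bond's progress is the share made of its change in Wiberg bond order from end to end of the path; the energies, electronic, in the gas phase, at B3LYP-D3(BJ)/def2-SVP, count from the minimum at the reactant end of the path. The barrier comes to 35.8 kcal/mol, the reaction energy to -7.6 kcal/mol. The saddle point in numbers: C2-C1 2.16 Å (bond order 0.61). At the saddle point the breaking bond has come 41% of its way; its class, 210 steps computed alike, has a median of 45%, with eight of ten from 41% to 49%: this step lies at the lower edge of that span, within a point of its end. These steps split at their median reaction energy, -9.5 kcal/mol: the more downhill half has its saddle points at a median of 46%, the other half at 43%: 3 points apart, the more downhill half the further along, but step by step no tie bears it out (a correlation of +0.08 between reaction energy and progress): in this class the two halves do not part clearly; this step is of the less downhill half. Taken class by class, 87 classes computed alike: the classes' saddle points lie at a median of 27% in the third with the most downhill median reaction energies (-107.9 kcal/mol to -31.5 kcal/mol), 39% in the middle third, 51% in the third at the uphill end (-9.5 kcal/mol to +39.7 kcal/mol); this step's class, at -9.5 kcal/mol, belongs to the last third; for related steps textbooks know this direction, the more downhill the earlier the saddle point, as the Hammond postulate; inside this step's own class, as said, the halves do not show it. In this step's class the bonds have come within 4 points of the class's median in eight of ten or more of the steps: so much to allow for on a next step of the class.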